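Three bonds have to be made or broken in `C[C@@H:4](C1CC1)[CH2:2][O:9][CH:3]=[O:6]>>C[C:4](C1CC1)=[CH2:2].[O:9]=[CH:3][OH:6]`: H4-O6 forms, while H4-C4 and C2-O9 break. As drawn, from left to right, this step is an ester pyrolysis (syn elimination of an acid from a carboxylic or carbonic ester).

The reactant `C[C@H:4]([CH2:2][O:9][CH:3]=[O:6])C1CC1` is a formate ester. Its oxygen O9 links the methylene carbon C2 to the formyl carbon C3, and C3 carries a double bond to O6 and a hydrogen of its own. C2 bears two hydrogens and is joined to C4. C4 is a stereocentre with four different substituents: a methyl group, a cyclopropyl ring, the methylene carbon C2 and the hydrogen H4. The cyclopropyl ring has three carbons, and none of its bonds is among those that change. The hydrogen that moves is therefore H4, which sits on C4, the carbon next to the one bearing the ester oxygen. Its new partner is the carbonyl oxygen O6, and the ester oxygen O9 takes no hydrogen. The hydrogen on C3 stays where it is. At the saddle point the reacting atoms H4, O6, C3, O9, C2 and C4 form a ring of six atoms.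

Three bonds change their order as well. C4-C2 rises to a double bond, which gives the alkene `[CH2:2]=[C:4](C)C1CC1`, with methyl and cyclopropyl on C4 and a terminal methylene at C2. In the formyl unit O9-C3 rises to a double bond and C3-O6 drops to a single bond, which gives formic acid `[O:9]=[CH:3][OH:6]`, with the former H4 now on O6.

Barriers from the reactant at its lowest located minimum, in electronic energy, in the gas phase, on geometries optimised at B3LYP-D3(BJ)/def2-SVP. Between B3LYP-D3(BJ)/def2-SVP and B3LYP-D3(BJ)/def2-TZVP this step's barrier moves by -0.7 kcal/mol: from 49.6 kcal/mol to 48.9 kcal/mol. The 151 steps of its class computed alike show -1.1 kcal/mol in the median for that change, eight of ten between -1.7 kcal/mol and 0.0 kcal/mol: this step lies inside that span. In eight of ten or more of these steps the class's median, added to the barrier at B3LYP-D3(BJ)/def2-SVP, gave the barrier at B3LYP-D3(BJ)/def2-TZVP to within 1.1 kcal/mol: on a next step of the class computed alike allow for that much. For this step too the sum came within the allowance: 48.5 kcal/mol, 0.4 kcal/mol from its barrier at B3LYP-D3(BJ)/def2-TZVP; without the median added the miss is 0.7 kcal/mol; this step is one of the 151 steps counted.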